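`FC(F)[C:9]1=[CH:10][C:6](=[O:5])[C:4](=[O:1])[O:7]1>>FC(F)[C:9]([CH:10]=[C:6]=[O:5])=[O:7].[C-:4]#[O+:1]`

`C1CCC([C:9]2=[CH:10][C:6](=[O:5])[C:4](=[O:1])[O:7]2)C1>>C1CCC([C:9]([CH:10]=[C:6]=[O:5])=[O:7])C1.[C-:4]#[O+:1]`

The pair shown is made of two reactions of a single class: each time, from left to right as drawn, a loss of carbon monoxide from a furan-2,3-dione to an alpha-oxoketene.

In the difluoromethyl member and the cyclopentyl member alike, the left-hand side is one molecule, a five-membered ring of four carbons and one oxygen that carries two neighbouring carbonyl groups. Its ring atoms run O7, C4, C6, C10, C9 and back to O7, with O1 on C4 and O5 on C6. The right-hand side of each reaction is two molecules: an open-chain alpha-oxoketene and carbon monoxide, the latter made of C4 and O1. The bonds O7-C4 and C4-C6 break, and the ring is gone. No pair of atoms unbonded on the left-hand side is bonded on the right-hand side. O7-C9 rises to a double bond, C6-C10 rises to a double bond, C10-C9 drops to a single bond, and C4-O1 rises to a triple bond. The one group changed is the substituent on C9: the difluoromethyl group in the difluoromethyl member, the cyclopentyl group in the cyclopentyl member. On the left-hand side it stands on the ring carbon C9, and on the right-hand side on the carbonyl carbon C9. C9 holds neither broken bond, and its neighbour O7 holds one.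

Lower means more negative or less positive, and a lower member is named only where the two differ by more than 1.0 kcal/mol; at neither level is a structure relaxed again: reactants and products stand as optimised at B3LYP-D3(BJ)/def2-SVP; the four reaction energies are electronic energies, computed for the gas phase; for both members the reaction energy is taken between the separate, relaxed molecules of the two sides, right-hand side less left-hand side. The difluoromethyl member's reaction energy at M06-2X/def2-TZVP amounts to 10.0 kcal/mol, the cyclopentyl member's to 14.1 kcal/mol: the difluoromethyl member is lower in reaction energy by 4.1 kcal/mol. The reaction energies at ωB97M-V/def2-TZVP are 9.9 kcal/mol (the difluoromethyl member) and 14.1 kcal/mol (the cyclopentyl member): a difference of 4.2 kcal/mol, and the difluoromethyl member lies lower. On paper, the cyclopentyl member's reaction forwards and the difluoromethyl member's backwards add up to an exchange, whose energy is the cyclopentyl member's reaction energy less the difluoromethyl member's. Putting ωB97M-V/def2-TZVP in place of M06-2X/def2-TZVP shifts the difluoromethyl member's reaction energy by -0.1 kcal/mol and the cyclopentyl member's by 0.0 kcal/mol: the difference goes from +4.1 kcal/mol to +4.2 kcal/mol, a change of 0.1 kcal/mol. For 391 counted pairs from 284 reactions of the class, 0.2 kcal/mol is the median size of a difference's change, 0.7 kcal/mol that of a reaction energy's shift; in eight pairs out of ten the change is 0.8 kcal/mol or less; ranking is possible at M06-2X/def2-TZVP for 229 pairs: at ωB97M-V/def2-TZVP the ranking comes out the same in 212, opposite in none, too close to call in 17; this pair was itself counted for the class. Looking ahead to the next pair of this class, estimate the difference at ωB97M-V/def2-TZVP by the one at M06-2X/def2-TZVP; eight times out of ten the two lie within 0.8 kcal/mol; the lower member stays the lower in 212 of 229 pairs that can be ranked; for a single reaction energy the median shift is 0.7 kcal/mol: at least twice a difference's 0.2 kcal/mol; agreement between the two settings is counted; the accuracy of either level is a separate matter. The rule, applied to this pair, misses by 0.1 kcal/mol, within the 0.8 kcal/mol allowed; at M06-2X/def2-TZVP as at ωB97M-V/def2-TZVP, the lower reaction energy belongs to the difluoromethyl member.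

How often such an estimate holds was counted on some computed cases of the class; for further cases it may hold less often.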